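Start with the bonds to make and break, labelled in `C[C:4]#[N+:5][N-:9]/[C:1](C)=[N:6]/c1cccc(F)c1>>C[c:4]1[n:5][n:9][c:1](C)[n:6]1-c1cccc(F)c1`. The step drawn here, read from left to right, is a ring closure of an N-imidoyl nitrile imine to a 4H-1,2,4-triazole. One bond has to be made, C4-N6, and none is broken outright. The reactant is an open chain running C4, N5, N9, C1, N6. C4 carries a methyl group and is triple-bonded to N5, which bears the formal positive charge. N5 is singly bonded to N9, which bears the formal negative charge and is singly bonded in turn to C1. C1 carries the second methyl group and is double-bonded to N6. N6 has an aryl ring on it, a phenyl with fluorine at the meta position. The new bond joins the two ends of the chain, C4 and N6, so a five-membered ring closes, and the product carries no formal charges. With the bonds of that ring written out as single and double, C1-N6 drops to a single bond, N9-C1 rises to a double bond, and C4-N5 goes from triple to double. N6 ends up bonded to three atoms: C1, C4 and the aryl carbon. All barriers rest on electronic energies from B3LYP-D3(BJ)/def2-SVP; nothing was optimised in a solvent model: the gas-phase geometries are kept, and the energy in such a model is computed on them as they are; barriers are heights above the reactant at its lowest located minimum. This step's barrier is 5.2 kcal/mol in the gas phase and 5.7 kcal/mol in a conductor-like polarizable continuum model of toluene: the change of medium shifts the barrier by +0.5 kcal/mol. In the class as counted, 44 steps, the same change of medium shifts the barrier by +0.5 kcal/mol in the median, and by +0.2 kcal/mol to +0.8 kcal/mol in eight of ten; this step belongs to those counted and lies within that span. With a further step of the class in view, the barrier in the conductor-like model of toluene is estimated as the one in the gas phase plus 0.5 kcal/mol, plus or minus 0.3 kcal/mol (so far does the span reach from its median); such a margin leaves the continuum model's own error aside; at 0.3 kcal/mol the margin is over half of the median's 0.5 kcal/mol: the rule says which way the barrier shifts rather than how far. Put to this step, the rule gives 5.2 kcal/mol plus 0.5 kcal/mol, or 5.7 kcal/mol: to the tenth the barrier computed in the conductor-like model of toluene; with nothing added the gap would be 0.5 kcal/mol.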